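The groups on the reacting atoms can be read off the drawing of `O=S(=O)(c1ccccc1)[N:6]=[N+:8]=[N-:4].N#C/[CH:5]=[CH:3]/C#N>>N#C[C@@H:5]1[N:6](S(=O)(=O)c2ccccc2)[N:8]=[N:4][C@H:3]1C#N`: a phenylsulfonyl group sits on N6 at one end of the azide chain, whereas N4 at the other end carries no substituent and the formal negative charge. N8 between them carries the formal positive charge. Each of the alkene carbons C3 and C5 bears one cyano group and one hydrogen, and the two cyano groups stand trans across the double bond.

The step drawn here, read from left to right, is a 1,3-dipolar cycloaddition of an azide to an alkene. Partner A is `[N-:4]=[N+:8]=[N:6]S(=O)(=O)c1ccccc1`, which bears N4, N6 and N8, and partner B is `N#C/[CH:5]=[CH:3]/C#N`, which bears C3 and C5. Two bonds form, N6-C5 and N4-C3. C5-C3 drops to a single bond, and so does N6-N8. The product holds a five-membered ring of three nitrogens and two carbons, with the phenylsulfonyl group on N6 and one cyano group on each ring carbon.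

From the structures alone, the forecaster mistook N4 for the nucleophilic end of the azide because it carries the formal negative charge, but in an azide that end is the substituted nitrogen, here N6. In the same mistaken ranking, the forecaster judged N6 to be the less nucleophilic end because the sulfonyl group stands next to it. It thought both alkene carbons electrophilic because of the cyano groups. The forecaster concluded that N4-C3 should be further along than N6-C5 at the transition state, and that N6-C5 should be the longer of the two distances. One would also expect the sulfonyl group to drain density from the azide and the cyano groups to drain density from the alkene. The forecaster reasoned that the frontier-orbital match should then be poor, and that the barrier should be raised by this.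

The optimised transition state has 2.01 Å for N6-C5 and 2.11 Å for N4-C3 at the transition state. The forecast of 2.35 Å for N6-C5 came out 0.34 Å too long. The forecast of 2.10 Å for N4-C3 came out 0.01 Å too short, which counts as a hit. The end of the path has N6-C5 at 1.47 Å at the product end of the path and N4-C3 at 1.51 Å.

How far have the new bonds come at the saddle point? By bond order is meant the Wiberg bond order in the IAO basis, by charge the IAO charge, at B3LYP-D3(BJ)/def2-SVP. By this measure the structure shows N6-C5 with a bond order of 0.40 at the transition state and N4-C3 with a bond order of 0.40. N6-C5 has covered 42% of the way to its product bond order, and N4-C3 has covered 41% of the way to its product bond order. Concerning the relative progress of the two new bonds, the blind forecast that N4-C3 would be further along than N6-C5 at the transition state does not hold: N6-C5 and N4-C3 are about equally far along at the transition state. Along the path N6-C5 and N4-C3 change together, and the path runs in one stage. The bonds inside the two partners stand at C5-C3 with a bond order of 1.36 at the transition state, N6-N8 with a bond order of 1.40 and N4-N8 with a bond order of 2.10. The two forming bonds have made 42% of their change in bond order on average, and the transition state is central.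

Which partner gives electrons at this point? Partner A has given up 0.03 e of charge at the transition state, and partner B has taken up 0.03 e of charge at the transition state.

What remains is the height of the step and where it ends. Energies are given in enthalpy at ωB97M-V/def2-TZVP//B3LYP-D3(BJ)/def2-SVP in the gas phase, unless something else is named, and a barrier is counted from the complex of the two partners. For the climb to the transition state the calculation gives a 27.1 kcal/mol barrier in enthalpy above the complex of the two partners at ωB97M-V/def2-TZVP//B3LYP-D3(BJ)/def2-SVP in the gas phase. The blind forecast of 26.0 kcal/mol for the barrier in enthalpy above the complex of the two partners at ωB97M-V/def2-TZVP//B3LYP-D3(BJ)/def2-SVP in the gas phase came out 1.1 kcal/mol too low, which counts as a hit. The step ends with a reaction energy in enthalpy between the minima at the two ends of the path at ωB97M-V/def2-TZVP//B3LYP-D3(BJ)/def2-SVP in the gas phase that comes to -10.3 kcal/mol.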